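How high is the barrier to internal turning in this substituted pyrazole? The drawing answers the first part of that question by locating the motion:

`O[CH2:1][c:7]1[c:8]([n:4]n(c1)-c1ccccc1)-[c:6]1[cH:3]cc(c[c:9]1[Cl:5])Cl`

The moving part is the bond C8-C6, which joins the pyrazole to the dichlorophenyl ring. The pyrazole also carries a phenyl group on its other nitrogen, and the dichlorophenyl ring holds its second chlorine opposite C6. What happens here is the passage of two joined aromatic rings through one plane. Next to the axis, N4 is bare, C7 bears a methylene carbon, C3 bears a hydrogen and C9 bears a chlorine. The origin of both energies and geometries is OrbMol v2 (a neural network potential).

The forecaster took the flat form named here as the easier of the two, with the chlorine and the hydroxymethyl group pointing away from each other. The forecaster reasoned that Cl5 beside the nitrogen would cost little in bulk yet bring real electrostatic repulsion between lone pairs. The hydroxymethyl carbon beside H3 seemed a moderate clash, like that in a biaryl with one ortho substituent, though eased by the wider exterior angles of the pyrazole. Conjugation across the bond was judged to recover part of this cost in the flat form, and the hydroxymethyl group could relax by turning out of the plane, with its hydrogens straddling the ring. The forecaster also weighed a little extra stabilisation of the twisted minimum from the hydroxyl hydrogen leaning toward the phenyl pi cloud or the chlorine, a contact lost on flattening, and this pushed the estimate up slightly. The forecast therefore settled on a modest barrier and on strongly twisted rings at the start, with substituents flanking the bond on both sides.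

The potential imitates ωB97M-V/def2-TZVPD. At the saddle point C7 faces C3 and N4 faces C9. Values are gas-phase electronic energy, counted from the first minimum. The path runs through a saddle point 4.2 kcal/mol above the start. The path began from a single starting conformer. The end minus the start comes to 0.2 kcal/mol, and the two count as level. The guess for the barrier, 4.5 kcal/mol, was 0.3 kcal/mol too high.

The geometry follows the same path. The angle between the two ring planes goes from about 50° before the turn to 5° at the saddle point and to about 90° after the turn. For the twist at the start the forecast was 56°, about 6° too wide. The torsion C7-C8-C6-C9 is 176° at the saddle point. Where C7 passes C3, the nearest approach is H1···H3 at 2.04 Å. On the edge where N4 faces C9, the closest contact at the saddle point is N4···Cl5 at 2.88 Å. C8-C6 keeps the value 1.48 Å from start to end. Before the turn the angle C7-C8-C6 is 127°, at the saddle point 129°, after the turn 128°. A second flat form, C7 beside C9, was left out.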